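The ring of atoms in which the bonds change is assembled from the two molecules of `c1ccc([CH:8]=[N+:2]=[N-:6])cc1.CN(C)[C:9]#[N:7]>>CN(C)[C:9]1=[N:7][N:6]=[N:2][C@H:8]1c1ccccc1`. As drawn, from left to right, this step is a 1,3-dipolar cycloaddition of a diazo compound to a cyano group. On the left stand two molecules. The diazo compound `c1ccc([CH:8]=[N+:2]=[N-:6])cc1` has a chain of three atoms, C8, N2 and N6, with a formal positive charge on N2 in the middle and a formal negative charge on the terminal N6. C8 carries a phenyl ring and one hydrogen. The second molecule, `CN(C)[C:9]#[N:7]`, is dimethylcyanamide: its cyano carbon C9 is joined by a triple bond to N7 and bears a dimethylamino group. On the right stands one molecule, `CN(C)[C:9]1=[N:7][N:6]=[N:2][C@H:8]1c1ccccc1`, a five-membered ring of C8, N2, N6, N7 and C9 with three nitrogens in a row. Two bonds are new on this side: C8-C9 joins the carbon ends of the two molecules, and N6-N7 joins the terminal nitrogen of the diazo unit to the nitrogen of the cyano group. No link between two atoms is lost outright. C8-N2, drawn double on the left, drops to a single bond, and C9-N7, drawn triple on the left, is a double bond on the right. The product is drawn with no formal charges. C8 is a stereocentre in the product, drawn as a single enantiomer. A single level serves throughout, B3LYP-D3(BJ)/def2-SVP in the gas phase, for geometries and harmonic frequencies too; in this class two molecules become one; for both reaction energies the reactant side's energy is taken off the product side's: a difference between the separate, relaxed molecules of the two sides. This step's reaction energy is -20.3 kcal/mol in electronic energy and -16.4 kcal/mol with zero-point energy: a correction of +3.9 kcal/mol. The correction is a change in zero-point energy, the energy that every vibration keeps even at absolute zero: one molecule made from two has more vibrations than the two had together. For the 22,029 computed steps of whatever class in which two molecules become one, the largest with 28 non-hydrogen atoms, the median of the corrections is +4.5 kcal/mol and four in five fall between +3.4 kcal/mol and +5.6 kcal/mol; a step of an unknown class can go by this: add 4.5 kcal/mol to its electronic reaction energy, give or take 1.1 kcal/mol. That margin comes from the classes counted, most of them cycloadditions, and holds less often outside them. For the 63 steps counted in this class alone the correction has a median of +4.0 kcal/mol and spans +3.2 kcal/mol to +4.6 kcal/mol in four cases of five; this step's own correction lies inside that range. With the class known, add 4.0 kcal/mol to a further step's electronic reaction energy to get the one with zero-point energy, with a margin of 0.8 kcal/mol (how far that range reaches from its median); both margins are on the correction between the two kinds of energy, neither on the level's own error. Worked on this step, the rule by the count of molecules gives -15.8 kcal/mol; computed: -16.4 kcal/mol; 0.6 kcal/mol apart, inside the count's margin of 1.1 kcal/mol. By the class's median, -20.3 kcal/mol plus 4.0 kcal/mol, the estimate for this step is -16.3 kcal/mol: a gap of 0.1 kcal/mol to the computed -16.4 kcal/mol, inside the class's margin of 0.8 kcal/mol; the nearer estimate is the class's.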